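`Br[C:2]([CH:7]=[CH2:4])=[CH2:8].COC(=O)OC[CH:5]=[O:9]`

Bromine sits on C2 of `C=CC(=C)Br`, the diene common to both reactions, and the carbonyl carbon C5 of each aldehyde carries a methylene group. The methoxycarbonyloxy member is drawn as `Br[C:2]([CH:7]=[CH2:4])=[CH2:8].COC(=O)OC[CH:5]=[O:9]>>COC(=O)OC[C@H:5]1[CH2:4][CH:7]=[C:2](Br)[CH2:8][O:9]1`. The benzyl member has `[O:9]=[CH:5]CCc1ccccc1` as its aldehyde and gives `Br[C:2]1=[CH:7][CH2:4][C@H:5](CCc2ccccc2)[O:9][CH2:8]1`. Two bonds form in each reaction, C4-C5 and C8-O9. C7-C2 rises to a double bond. C4-C7 and C2-C8 each drop to a single bond, and so does C5-O9. Each reaction is taken on its exo path, with the reacting atoms in a ring of six atoms at the transition state.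

The one change lies on the methylene carbon next to C5, an atom that gains a bond. That methylene carries the methoxycarbonyloxy group in one member and the benzyl group in the other. The forecaster reasoned that the benzyl chain would act as a plain alkyl group on the carbonyl, with its ring too remote to polarize it. The forecaster expected the oxygen of the carbonate to pull electron density from C5 and make that carbon more electrophilic. It reasoned that this should strengthen the bonding at the transition state and lower the barrier. The forecaster expected the methoxycarbonyloxy member to have the lower barrier and guessed a size for the gap.

The level is ωB97M-V/def2-TZVP//B3LYP-D3(BJ)/def2-SVP in the gas phase, the energies are given in electronic energy and a barrier is counted from the separated molecules, unless something else is named. The blind forecast that the methoxycarbonyloxy member would have the lower barrier holds: the barrier in electronic energy above the separated molecules at ωB97M-V/def2-TZVP//B3LYP-D3(BJ)/def2-SVP in the gas phase for the methoxycarbonyloxy member, 26.0 kcal/mol, is lower than that for the benzyl member, 27.5 kcal/mol. On the size of the gap, the blind forecast of 2.0 kcal/mol for the gap by which the methoxycarbonyloxy member would lie below the other, both barriers taken in electronic energy above the separated molecules at ωB97M-V/def2-TZVP//B3LYP-D3(BJ)/def2-SVP in the gas phase, came out 0.5 kcal/mol too large, which counts as a hit. For the pair itself, the barrier in electronic energy above the separated molecules at ωB97M-V/def2-TZVP//B3LYP-D3(BJ)/def2-SVP in the gas phase of the methoxycarbonyloxy member lies 1.5 kcal/mol below that of the benzyl member.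

The varied group stands next to C5. The bond to ask about is C4-C5, and then C8-O9. By bond order is meant the Wiberg bond order in the IAO basis, at B3LYP-D3(BJ)/def2-SVP. For these two bonds and their progress, the two members are about the same in the C4-C5 distance, the C8-O9 distance, the mean share of their change in bond order that the two forming bonds have made and the synchronicity, all at the transition state. On the position of the saddle point along the path, the transition state is central in both members.

The step ends at the six-membered ring of each product, and there the reaction energy in electronic energy between the separate, relaxed molecules of the two sides at ωB97M-V/def2-TZVP//B3LYP-D3(BJ)/def2-SVP in the gas phase for the benzyl member, -29.7 kcal/mol, and that for the methoxycarbonyloxy member, -29.4 kcal/mol, are about the same. The two transition states also carry a second pair of barriers, and the barrier in electronic energy above the separated molecules at B3LYP-D3(BJ)/def2-SVP in the gas phase for the methoxycarbonyloxy member, 19.0 kcal/mol, is lower than that for the benzyl member, 21.8 kcal/mol.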